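The step `C[N+:6](=[CH2:3])[CH2-:5].COC[C:7]#[C:4]C>>COC[C:7]1=[C:4](C)[CH2:3][N:6](C)[CH2:5]1` has to make two new bonds, C3-C4 and C5-C7, and as drawn it breaks none. In the azomethine ylide `C[N+:6](=[CH2:3])[CH2-:5]`, N6 carries a methyl group and the formal positive charge. N6 is joined by a double bond to C3 and by a single bond to C5, and C5 carries the formal negative charge. In the alkyne `COC[C:7]#[C:4]C`, C4 and C7 share the triple bond; C4 bears a methyl group and C7 a methoxymethyl group. As drawn, from left to right, this step is a 1,3-dipolar cycloaddition of an azomethine ylide to an alkyne. C3 is joined to C4 and C5 to C7, so a ring closes through N6. The drawn product `COC[C:7]1=[C:4](C)[CH2:3][N:6](C)[CH2:5]1` has a five-membered ring of N6, C3, C4, C7 and C5, with three of these atoms from the ylide and two from the alkyne. C3-N6 drops to a single bond, and C4 and C7 stay linked by a double bond. C3 and C5 are methylene groups of the ring, and N6 is neutral and still bears its methyl group. The methyl group on C4 and the methoxymethyl group on C7 stand outside the ring.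

The drawing alone leaves three matters open: where the transition state lies, how high the barrier is, and how far the two forming bonds have come at the transition state. In what follows, energies are given in electronic energy at B3LYP-D3(BJ)/def2-SVP in the gas phase and a barrier is counted from the complex of the two partners, unless something else is named. For the bonds, bond orders are Wiberg bond orders in the IAO basis.

Where on the path does the transition state lie? In the calculation, the transition state comes at 27% of the stretch of the path in which the bonds change. The atoms to look at there are C3 and C4, and C5 and C7. At that place, 27% into the stretch of the path in which the bonds change, the electronic energy at B3LYP-D3(BJ)/def2-SVP in the gas phase stands at 3.3 kcal/mol above the complex of the two partners; C3-C4 is 2.52 Å long (bond order 0.19), C5-C7 is 2.54 Å long (0.18).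

How high is the barrier? The calculation gives a 3.3 kcal/mol barrier in electronic energy above the complex of the two partners at B3LYP-D3(BJ)/def2-SVP in the gas phase. Right beside it stands a 4.4 kcal/mol barrier in electronic energy above the complex of the two partners at ωB97M-V/def2-TZVP//B3LYP-D3(BJ)/def2-SVP in the gas phase.

How far have the two forming bonds come at the transition state? At the transition state the two forming bonds stand, on average, at 18% of their change in bond order; under 40% counts as early and over 60% as late, so it is early; the per cent of the stretch measures something else, the place on the way. Along the path the bonds change in one stage.

The atoms to look at next are again C3, C4, C5 and C7. Then, 98% into the stretch of the path in which the bonds change, the electronic energy at B3LYP-D3(BJ)/def2-SVP in the gas phase stands at 59.6 kcal/mol below the complex of the two partners; C3-C4 is 1.57 Å long (bond order 0.97), C5-C7 is 1.60 Å long (0.95). The point at 98% of that stretch is not the path's end: its energy stands 19.4 kcal/mol above the minimum at the product end of the path. Across the whole step the calculation gives a reaction energy that comes to -79.0 kcal/mol in electronic energy between the minima at the two ends of the path at B3LYP-D3(BJ)/def2-SVP in the gas phase.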